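As drawn, `CC(C)(C)[C:8]([CH:1]=[CH2:4])=[CH2:3].FC(F)[CH:2]=[O:5]>>CC(C)(C)[C:8]1=[CH:1][CH2:4][C@@H:2](C(F)F)[O:5][CH2:3]1` carries a tert-butyl group on C8, an inner carbon of the diene, and a difluoromethyl group on the aldehyde carbon C2. Next to C8 stands the methylene end C3, and the other methylene end, C4, hangs on C1. O5 is the carbonyl oxygen on C2. The bonds C4-C2 and C3-O5 form, so a ring of six atoms closes. C1-C8 rises to a double bond. C4-C1 drops to a single bond, C8-C3 drops to a single bond, and C2-O5 drops to a single bond. The step drawn here, read from left to right, is a hetero-Diels-Alder reaction of a diene with a heterodienophile. The path taken here is exo.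

The forecaster reasoned that pairing C3 with O5 would be a poor orbital match and would cost energy. It thought the difluoromethyl group would make C2 a good electrophile and would compensate for that cost. The forecaster expected energy to be released, with two pi bonds traded for a carbon-carbon and a carbon-oxygen sigma bond. It reasoned that the tert-butyl group would stabilise the product alkene. It thought that addition across a carbonyl would release less energy than an all-carbon addition.

For the numbers that follow, energies are given in electronic energy at ωB97M-V/def2-TZVP//B3LYP-D3(BJ)/def2-SVP in the gas phase and a barrier is counted from the separated molecules, unless something else is named. The saddle point presents a barrier that comes to 17.7 kcal/mol in electronic energy above the separated molecules at ωB97M-V/def2-TZVP//B3LYP-D3(BJ)/def2-SVP in the gas phase. On the height of the climb, the blind forecast of 21.0 kcal/mol for the barrier in electronic energy above the separated molecules at ωB97M-V/def2-TZVP//B3LYP-D3(BJ)/def2-SVP in the gas phase proved 3.3 kcal/mol too high.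

Zero-point energy is the vibrational energy that a molecule keeps even at absolute zero. With that term included, the step shows a barrier that comes to 19.9 kcal/mol in electronic energy with zero-point energy above the separated molecules at ωB97M-V/def2-TZVP//B3LYP-D3(BJ)/def2-SVP in the gas phase. Moving to enthalpy, the step has a barrier that comes to 18.9 kcal/mol in enthalpy above the separated molecules at ωB97M-V/def2-TZVP//B3LYP-D3(BJ)/def2-SVP in the gas phase. Free energy then brings a barrier that comes to 33.6 kcal/mol in free energy (harmonic, 1 atm) above the separated molecules at ωB97M-V/def2-TZVP//B3LYP-D3(BJ)/def2-SVP in the gas phase. The treatment of the low modes leads to a barrier that comes to 34.2 kcal/mol in free energy (low modes after Grimme, 1 atm) above the separated molecules at ωB97M-V/def2-TZVP//B3LYP-D3(BJ)/def2-SVP in the gas phase. Changing the standard state yields a barrier that comes to 31.7 kcal/mol in free energy (harmonic, 1 M) above the separated molecules at ωB97M-V/def2-TZVP//B3LYP-D3(BJ)/def2-SVP in the gas phase, and beside it stands a barrier that comes to 32.3 kcal/mol in free energy (low modes after Grimme, 1 M) above the separated molecules at ωB97M-V/def2-TZVP//B3LYP-D3(BJ)/def2-SVP in the gas phase.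

The other starting point is the complex of the two partners, the minimum at the reactant end of the path. From that minimum the calculation counts a barrier that comes to 20.2 kcal/mol in electronic energy above the complex of the two partners at ωB97M-V/def2-TZVP//B3LYP-D3(BJ)/def2-SVP in the gas phase. In free energy the same zero carries a barrier that comes to 23.5 kcal/mol in free energy (low modes after Grimme, 1 M) above the complex of the two partners at ωB97M-V/def2-TZVP//B3LYP-D3(BJ)/def2-SVP in the gas phase.

The path ends with a -31.4 kcal/mol reaction energy in electronic energy between the minima at the two ends of the path at ωB97M-V/def2-TZVP//B3LYP-D3(BJ)/def2-SVP in the gas phase. The calculation also yields a -29.3 kcal/mol reaction energy in electronic energy between the minima at the two ends of the path at B3LYP-D3(BJ)/def2-SVP in the gas phase. The step shows a -36.9 kcal/mol reaction energy in electronic energy between the separate, relaxed molecules of the two sides at ωB97M-V/def2-TZVP//B3LYP-D3(BJ)/def2-SVP in the gas phase. The blind forecast of -27.0 kcal/mol for the reaction energy in electronic energy between the separate, relaxed molecules of the two sides at ωB97M-V/def2-TZVP//B3LYP-D3(BJ)/def2-SVP in the gas phase proved 9.9 kcal/mol too high.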